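How high is the barrier for this step? We put the drawing on the board and read it from the metal outward: `[Rh+2:1]<-1<-2<-3<-4(<-[n:2]5c(c(cc(n5C(C)C)=O)-c5ccc(cc5)OC)-c5[cH:4]cc(cc5)OC)(<-[cH]5[cH-]1[cH]2[cH]4[cH]35)[O:6]C(C(C)(C)C)=[O:5]>>[Rh+2:1]<-1<-2<-3<-4<-5(<-[cH]6[cH]1[cH]4[cH-]2[cH]63)([c:4]1c(-c2c(-c3ccc(OC)cc3)cc(=O)n(C(C)C)[n:2]52)ccc(OC)c1)<-[O:6]=C(C(C)(C)C)[OH:5]`. Both energies and geometries stem from OrbMol v2 (a neural network potential). At the start Rh1 bears cyclopentadienyl and pivalate. The cyclopentadienyl ring sits on Rh1 through all five of its carbons, and the pivalate reaches the metal through O6 alone, leaving O5 unattached to the metal. Rh1 also holds N2, one of two adjacent nitrogens in a six-membered ring that carries a carbonyl, with an isopropyl group on the other nitrogen. The ring carbon next to N2 bears a methoxyphenyl group, and the neighbouring ring carbon bears a second one. In the first of these aryl rings, C4 stands ortho to the ring junction and carries H4. That is the hydrogen we follow. In the drawing Rh1-C4 and H4-O5 form while C4-H4 breaks. The change drawn is a metalation of an aromatic carbon by rhodium, with the proton passed to a bound carboxylate. After the step, Rh1, N2 and C4 belong to a five-membered metallacycle, and O5 and O6 belong to a pivalic acid still held on the metal through O6.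

Now we turn to what the drawing leaves open. Does C4 already reach the metal before the step begins? The drawing omits it, but at the start C4 is in contact with Rh1. How does the metal come onto that carbon? At the transition state Rh1-C4 measures 2.19 Å; it is 2.50 Å before the step and 2.00 Å after the step. Where is the hydrogen in transit? Before the step C4-H4 is 1.08 Å, at the transition state 1.28 Å. H4-O5 goes from 1.37 Å in the transition structure to 0.98 Å after the step. Does O6 stay on the metal while this happens? At the saddle point Rh1-O6 reads 2.07 Å; it is 2.02 Å before the step and 2.13 Å after the step. What path does the hydrogen take between its two partners? The angle C4-H4-O5 is 168° at the saddle point. What does the geometry around the metal look like? The angle N2-Rh1-C4 is 78° at the saddle and 78° after the step. The angle O6-Rh1-C4 measures 100° in the transition structure.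

Before the energies, we note what the system is. The complex carries a single positive charge, with no counterion. OrbMol v2 aims to copy ωB97M-V/def2-TZVPD; a small network taught at this level on like steps corrected the electronic energies. Electronic energies include no zero-point energy, while a hydrogen moves in this step. The scale is gas-phase electronic energy, from the starting form. We read a barrier that comes to 7.6 kcal/mol for this step. The path was traced from a single initial conformer. The second minimum sits 10.6 kcal/mol below the first. Opening the carboxylate chelate comes before this step and is not in the barrier.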